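Which bonds have to be made and broken in `C/[N+:4]([CH2-:9])=[CH:1]\C#N.CC[C:6]#[CH:8]>>CC[C:6]1=[CH:8][C@@H:1](C#N)[N:4](C)[CH2:9]1`, and what sits at the atoms that carry them?

As drawn, from left to right, this step is a 1,3-dipolar cycloaddition of an azomethine ylide to an alkyne.

Two bonds form, C1-C8 and C9-C6, and none breaks outright. The ylide `[CH2-:9]/[N+:4](C)=[CH:1]/C#N` is neutral overall and carries two formal charges: a positive one on N4 and a negative one on C9, a methylene carbon with two hydrogens. N4 also bears a methyl group and is double-bonded to C1, a carbon with one hydrogen and a cyano group. The alkyne `[CH:8]#[C:6]CC` is terminal: C8 holds one hydrogen, C6 holds an ethyl group, and a triple bond joins the two. The product `CC[C:6]1=[CH:8][C@@H:1](C#N)[N:4](C)[CH2:9]1` is a single neutral molecule with a five-membered ring of four carbons and one nitrogen. In it, C8-C6 is a double bond, with the ethyl group on C6 and the hydrogen on C8. The carbon-nitrogen double bond at C1 is a single bond on this side, and N4 and C9 carry no formal charge. C1 is bonded to N4, C8, the cyano carbon and its hydrogen, and it is a stereocentre, drawn in one configuration.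

Each reaction energy is taken between the separate, relaxed molecules of the two sides; electronic energies in the gas phase are used throughout; only the level of the energy changes: the geometries are those of B3LYP-D3(BJ)/def2-SVP.

At B3LYP-D3(BJ)/def2-SVP this step's reaction energy is -73.1 kcal/mol; at ωB97M-V/def2-TZVP it is -77.5 kcal/mol; that is a shift of -4.4 kcal/mol.

Among the 482 steps counted for this class, shifts run from -5.5 kcal/mol to -1.4 kcal/mol in eight cases of ten, with a median of -3.8 kcal/mol; this step is among those counted and lies inside that span.

For a further step of this class, the reaction energy at ωB97M-V/def2-TZVP is estimated as the one at B3LYP-D3(BJ)/def2-SVP less 3.8 kcal/mol, give or take 2.4 kcal/mol, that span's farthest reach from its median; what the margin covers is the shift's spread among the counted steps, not the error of either level.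

On this step: -73.1 kcal/mol less 3.8 kcal/mol gives -76.9 kcal/mol; at ωB97M-V/def2-TZVP the calculation gives -77.5 kcal/mol; the difference, 0.6 kcal/mol, is inside the margin.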